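A: The forecaster had the structures and the list of changing bonds in front of it, and it saw no number from the calculation. The step as drawn runs `C/[N:3]=[C:2](C)/[CH:1]=[C:9](/C1OCCO1)[CH3:8]>>C[NH:3]/[C:2](C)=[CH:1]\[C:9](C1OCCO1)=[CH2:8]`.

B: What can anyone read off that drawing?

A: C8 is the methyl carbon on C9, and the dioxolane ring also stands on C9. The atoms N3, C2, C1, C9 and C8 form a chain, with H8 starting on one end of it and finishing on the other. The H8-N3 bond forms and H8-C8 breaks. In the drawing, C8-C9 rises to a double bond and C1-C2 rises to a double bond. C9-C1 drops to a single bond and C2-N3 drops to a single bond.

B: So what kind of step do we call it?

A: The step drawn here, read from left to right, is a [1,5] sigmatropic shift of hydrogen from a methyl group, cis to the imine carbon and facing the lone pair of nitrogen, to the nitrogen of a 1-azadiene, giving a dienamine.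

B: How did the forecaster get to a barrier from there?

A: The forecaster reasoned that bending the chain into a cycle and partly breaking a strong carbon-hydrogen bond would set the barrier. The forecaster judged that the lone pair and the polarity of the imine would make nitrogen a better hydrogen acceptor than carbon. It expected a barrier a little below that of an all-carbon shift.

B: And the look of the transition state?

A: The forecaster thought that the enamine product would lie above the imine in energy. That should put the transition state on the product side, with the breaking bond to C8 well stretched and the forming bond to N3 already fairly short. The forecaster concluded that the transition state would be late.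

B: Let us turn to the calculation. What marks the saddle point?

A: The optimised structure has a single imaginary frequency of 1767i cm-1.

B: Start with the carbon end of the moving hydrogen.

A: For that bond the calculation has an H8-C8 distance of 1.10 Å at the reactant end of the path and an H8-C8 distance of 1.39 Å at the transition state. The forecast of 1.42 Å for H8-C8 turned out 0.03 Å too long, which counts as a hit.

B: And the nitrogen end?

A: Here the computed path has an H8-N3 distance of 1.02 Å at the product end of the path and an H8-N3 distance of 1.32 Å at the transition state. The forecast of 1.28 Å for H8-N3 turned out 0.04 Å too short, which counts as a hit.

B: How far have the bonds come at that point?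

A: The charges are IAO charges and the bond orders are of Wiberg's kind, in the IAO basis, at B3LYP-D3(BJ)/def2-SVP. The saddle point carries an H8-N3 bond order of 0.44 at the transition state and an H8-C8 bond order of 0.45. H8-N3 stands at 50% of its change in bond order, and H8-C8 stands at 53% of its change in bond order. On average the two forming and breaking bonds stand at 52% of their change in bond order. The blind forecast that the transition state would be late does not hold: the transition state is central.

B: How do the two bonds to the hydrogen compare?

A: At the transition state, H8-C8 and H8-N3 are about equally far along, with a synchronicity of 0.97 at the transition state. Of the stretching of the two forming and breaking bonds in the imaginary mode, H8-N3 makes up 53%. Along the path the bonds change in one stage.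

B: What about the rest of the chain?

A: At the saddle point it has a C8-C9 bond order of 1.31 at the transition state and a C1-C2 bond order of 1.29. Beside these stand a C9-C1 bond order of 1.48 and a C2-N3 bond order of 1.52.

B: And the charges on the atoms at the two ends?

A: H8 carries 0.15 e on H8 at the reactant end of the path and 0.21 e on H8 at the transition state. For C8 the calculation has -0.39 e on C8 at the reactant end of the path and -0.47 e on C8 at the transition state. N3 has -0.30 e on N3 at the reactant end of the path and -0.27 e on N3 at the transition state.

B: Now the energies. Where does the product lie?

A: Energies are given in electronic energy at ωB97M-V/def2-TZVP//B3LYP-D3(BJ)/def2-SVP in the gas phase and a barrier is counted from the reactant at its lowest located minimum, unless something else is named. Between the two ends stands a 2.6 kcal/mol reaction energy in electronic energy between the reactant and the product, each at its lowest located minimum at ωB97M-V/def2-TZVP//B3LYP-D3(BJ)/def2-SVP in the gas phase.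

B: How high is the barrier?

A: With the saddle point and the minima on both sides kept as optimised at B3LYP-D3(BJ)/def2-SVP, the barrier in electronic energy above the reactant at its lowest located minimum in the gas phase comes to 23.9 kcal/mol at B3LYP-D3(BJ)/def2-SVP, 25.7 kcal/mol at B3LYP-D3(BJ)/def2-TZVP, 29.5 kcal/mol at M06-2X/6-31G(d), 23.4 kcal/mol at PBE0-D3(BJ)/def2-TZVP and 28.3 kcal/mol at ωB97M-V/def2-TZVP. The blind forecast of 35.0 kcal/mol for the barrier in electronic energy above the reactant at its lowest located minimum at ωB97M-V/def2-TZVP//B3LYP-D3(BJ)/def2-SVP in the gas phase turned out 6.7 kcal/mol too high.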